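Question: how far along its path does the saddle point of this step lie, and where does that place the step among the steps of its class?

Answer: in the reaction as drawn, `CC(=O)N(C)[C:5]1=[C:4](C(F)(F)F)[O:3][C:6](=[O:2])[C:9]1=[O:10]>>CC(=O)N(C)[C:5]([C:4](C(F)(F)F)=[O:3])=[C:9]=[O:10].[C-:6]#[O+:2]`, C5 bears an amide nitrogen that carries a methyl group and an acetyl group, and C4 bears a trifluoromethyl group. The step drawn here, read from left to right, is a loss of carbon monoxide from a furan-2,3-dione to an alpha-oxoketene.

The reactant `CC(=O)N(C)[C:5]1=[C:4](C(F)(F)F)[O:3][C:6](=[O:2])[C:9]1=[O:10]` holds a five-membered ring, made up of C5, C4, O3, C6 and C9. C5 and C4 are joined by the carbon-carbon double bond of that ring. O3 is the ring oxygen and links C4 to C6. C6 carries O2 as a carbonyl oxygen, and C9 carries O10 as a carbonyl oxygen. C6 and C9 are bonded to each other, which places two carbonyl carbons side by side in the ring, and C9 closes the ring through its bond to C5. C6 has no substituent of its own beyond O2, and neither does C9 beyond O10. The two groups of the reactant therefore stand on the two ring carbons of the double bond: the nitrogen group on C5, bonded through its nitrogen, and the trifluoromethyl group on C4, bonded through its carbon. None of the ring atoms carries a hydrogen.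

Two bonds break, O3-C6 and C6-C9, and both of them belong to C6. No bond forms between atoms that were apart in the reactant. C6 leaves the ring with O2 as carbon monoxide, `[C-]#[O+]`, with C6-O2 rising to a triple bond, and the rest opens to the chain `CC(=O)N(C)[C:5](=[C:9]=[O:10])[C:4](=[O:3])C(F)(F)F`. O3-C4 rises to a double bond, which makes C4 a ketone carbon that still bears the trifluoromethyl group. C5-C4 drops to a single bond. C9-C5 rises to a double bond, and C9, still bonded to O10, becomes the middle carbon of the ketene unit. C5 keeps the amide nitrogen and now stands between the ketone carbon C4 and the ketene carbon C9.

Counted from the minimum at the reactant end of the path, the energies are electronic, at B3LYP-D3(BJ)/def2-SVP in the gas phase; how far a bond has come is measured by the share made of its change in Wiberg bond order from end to end of the path. 25.1 kcal/mol is the barrier, +15.9 kcal/mol the reaction energy. The saddle point in numbers: O3-C6 2.14 Å (bond order 0.20) and C6-C9 2.02 Å (bond order 0.40). There the two breaking bonds have come 67% of their way on the mean; in its class, 158 steps computed alike, the median is 69% and eight of ten lie between 65% and 74%: this step lies inside that span. Up to a reaction energy of +18.8 kcal/mol, their median, these steps make up the less uphill half, with saddle points at a median of 67%; the other half at 72%: in this class the bonds have come less far at the saddle points of the less uphill steps; this step is of the less uphill half. Beside two other classes computed alike, from the most downhill on, each with its median reaction energy and the median of how far the bonds have come at its saddle points: 410 steps of the kind a 1,3-dipolar cycloaddition of a nitrile sulfide to an alkene: -33.6 kcal/mol, 27%; 66 steps of the kind a transfer of two hydrogens from formic acid to a carbonyl group, drawn as one step: -17.7 kcal/mol, 42%; this step's own class, 158 steps: +18.8 kcal/mol, 69%. In 78 of every 100 steps of this step's class the bond that stands in O3-C6's place is further along at the saddle point than the one in C6-C9's, in 0 the other way round; in 22 the two are level or no call can be made; in this step O3-C6 is the further along. A next step of this step's class has 5 points to allow for around the class's median: eight of ten or more of its steps keep within that; less far the less uphill that next step is. At the more reliable ωB97M-V/def2-TZVP the median reaction energy for the 1,3-dipolar cycloaddition of a nitrile sulfide to an alkene would be about -44 kcal/mol in place of -33.6 kcal/mol.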